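Which bonds actually change in `CO[C@H:4]1[C:9](=O)[CH:8]=[C:7]1c1cc(F)cc(F)c1>>CO/[CH:4]=[C:7](/c1cc(F)cc(F)c1)[CH:8]=[C:9]=O`, and what is each molecule on the two sides of this step?

The one bond that has to break is C4-C9, and no bond forms between atoms that were unbonded in the reactant. The step drawn here, read from left to right, is an electrocyclic ring opening of a cyclobutenone to a vinylketene.

Start on the left. The reactant `CO[C@H:4]1[C:9](=O)[CH:8]=[C:7]1c1cc(F)cc(F)c1` holds a four-membered ring made of carbon atoms alone. C4 carries a methoxy group and one hydrogen, and it is a stereocentre as drawn. C9 is the carbonyl carbon, bonded within the ring to C4 and to C8. C8 carries one hydrogen and is double-bonded to C7. C7 carries the aryl group, a phenyl ring with fluorine at both meta positions, and it completes the four-membered ring through its single bond to C4.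

Now the right side. The product `CO/[CH:4]=[C:7](\[CH:8]=[C:9]=O)c1cc(F)cc(F)c1` is an open chain of C4, C7, C8 and C9, with oxygen at its end. The C7-C4 bond rises to a double bond, and C4 is no longer a stereocentre: it is a vinyl carbon bearing the methoxy group and one hydrogen. The C8-C7 bond drops to a single bond. The C9-C8 bond rises to a double bond, which gives C9 two double bonds, one to C8 and one to oxygen. The new double bond between C4 and C7 has a definite configuration as drawn, with the methoxy group cis to C8 and trans to the aryl group.

By reaction energy is meant the difference between the reactant and the product, each at its lowest located minimum; all energies are electronic energies in the gas phase; one set of geometries, optimised at B3LYP-D3(BJ)/def2-SVP, serves both levels. This step's reaction energy is -4.9 kcal/mol at B3LYP-D3(BJ)/def2-SVP and -2.5 kcal/mol at ωB97M-V/def2-TZVP: the reaction energy shifts by +2.4 kcal/mol. Among the 919 steps counted for this class, the same change of level shifts the reaction energy by +2.6 kcal/mol in the median, by +1.2 kcal/mol to +4.1 kcal/mol in eight of ten; this step, one of those counted, lies inside that span. For a further step in this class, the estimate of the reaction energy at ωB97M-V/def2-TZVP is the value at B3LYP-D3(BJ)/def2-SVP plus 2.6 kcal/mol, with a margin of 1.5 kcal/mol, as far as that span reaches from the median; it is the shift's spread that the margin measures: how near either level comes to the true value is another matter. Applied to this step, the rule turns -4.9 kcal/mol into -2.3 kcal/mol (plus 2.6 kcal/mol); the value computed at ωB97M-V/def2-TZVP is -2.5 kcal/mol, a gap of 0.2 kcal/mol, inside the margin.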